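In `C/[N+:7]([O-:1])=[CH:8]/C#N.C/[CH:2]=[N:9]/c1ccccc1>>C[N:7]1[O:1][N:9](c2ccccc2)[C@@H:2](C)[C@H:8]1C#N`, a cyano group and a hydrogen sit on C8, which is double-bonded to N7. N7 carries a methyl group and O1, with a formal positive charge on N7 and a formal negative charge on O1. In the second molecule, C2 carries a methyl group and a hydrogen and is double-bonded to N9, and N9 carries a phenyl ring. As drawn, C8-C2 and O1-N9 are the new bonds, while C8-N7 and C2-N9 each drop to a single bond. The product is a ring of five atoms.

The step drawn here, read from left to right, is a 1,3-dipolar cycloaddition of a nitrone to an imine. This way round is one of two ways in which these two partners could add; calculation alone does not settle which way such partners take in an experiment.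

How high is the barrier of this step? And what becomes of that height when the kind of energy or the level of theory is changed for one and the same saddle point?

A starting number needs a convention: here the level is ωB97M-V/def2-TZVP//B3LYP-D3(BJ)/def2-SVP in the gas phase, energies are told in electronic energy and a barrier is measured from the separated molecules, save where something else is named. On that footing the step has a 28.6 kcal/mol barrier above the separated molecules, in electronic energy at ωB97M-V/def2-TZVP//B3LYP-D3(BJ)/def2-SVP in the gas phase.

The bare electronic energy is the place to begin. With zero-point energy included, the calculation gives a 30.0 kcal/mol barrier above the separated molecules, in electronic energy with zero-point energy at ωB97M-V/def2-TZVP//B3LYP-D3(BJ)/def2-SVP in the gas phase.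

The enthalpy of activation is the enthalpy difference between the saddle point and the separated molecules at a given temperature. Read as enthalpy, the step has a 29.3 kcal/mol barrier above the separated molecules, in enthalpy at ωB97M-V/def2-TZVP//B3LYP-D3(BJ)/def2-SVP in the gas phase.

Free energy in its harmonic form gives the step a 43.4 kcal/mol barrier above the separated molecules, in free energy (harmonic, 1 atm) at ωB97M-V/def2-TZVP//B3LYP-D3(BJ)/def2-SVP in the gas phase. Treating the low modes after Grimme gives a 44.3 kcal/mol barrier above the separated molecules, in free energy (low modes after Grimme, 1 atm) at ωB97M-V/def2-TZVP//B3LYP-D3(BJ)/def2-SVP in the gas phase. With the standard state changed, the two free energies become a 41.5 kcal/mol barrier above the separated molecules, in free energy (harmonic, 1 M) at ωB97M-V/def2-TZVP//B3LYP-D3(BJ)/def2-SVP in the gas phase and a 42.4 kcal/mol barrier above the separated molecules, in free energy (low modes after Grimme, 1 M) at ωB97M-V/def2-TZVP//B3LYP-D3(BJ)/def2-SVP in the gas phase.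

The level of theory is the other thing that varies for this saddle point: with the saddle point and the minima on both sides kept as optimised at B3LYP-D3(BJ)/def2-SVP, the barrier in electronic energy above the separated molecules in the gas phase comes to 22.9 kcal/mol at B3LYP-D3(BJ)/def2-SVP, 22.2 kcal/mol at B3LYP-D3(BJ)/6-31G(d), 24.6 kcal/mol at M06-2X/6-31G(d), 25.7 kcal/mol at PBE0-D3(BJ)/def2-TZVP and 28.6 kcal/mol at ωB97M-V/def2-TZVP.

Each of these can be set against the level of the geometries. For the smaller basis set of the same functional, going from B3LYP-D3(BJ)/def2-SVP to B3LYP-D3(BJ)/6-31G(d)//B3LYP-D3(BJ)/def2-SVP, in electronic energy in the gas phase, moves the barrier, counted from the separated molecules, by 0.7 kcal/mol: the two values count as about the same. On the same reference, going from B3LYP-D3(BJ)/def2-SVP to M06-2X/6-31G(d)//B3LYP-D3(BJ)/def2-SVP, in electronic energy in the gas phase, raises the barrier, counted from the separated molecules, by 1.7 kcal/mol. Finally, going from B3LYP-D3(BJ)/def2-SVP to PBE0-D3(BJ)/def2-TZVP//B3LYP-D3(BJ)/def2-SVP, in electronic energy in the gas phase, raises the barrier, counted from the separated molecules, by 2.8 kcal/mol.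

The path closes with a 17.7 kcal/mol reaction energy between the minima at the two ends of the path, in electronic energy at B3LYP-D3(BJ)/def2-SVP in the gas phase. The step has a 10.1 kcal/mol reaction energy between the minima at the two ends of the path, in electronic energy at ωB97M-V/def2-TZVP//B3LYP-D3(BJ)/def2-SVP in the gas phase.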